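How high is the barrier for the one carbon-carbon bond that this step has to make? The step as drawn is `COc1ccc(C(C(=O)c2cc(OC)c(c(OC)c2)OC)=O)[c:4]c1N(C[CH:6]=[CH2:8])C(C)=O>>c1c(c2N(C(C)=O)C[CH:6][CH2:8][c:4]2c(C(C(c2cc(c(OC)c(c2)OC)OC)=O)=O)c1)OC`. This is a six-membered ring closure by an aryl radical on an allyl group. In the reactant, C4 is the ring carbon that carries the unpaired electron. One of its ring neighbours bears the nitrogen; the other bears the chain of two adjacent carbonyl groups that leads to the trimethoxyphenyl ring. A methoxy group stands on the ring carbon next to the nitrogen-bearing one. The nitrogen carries an acetyl group and the allyl group, whose double bond is C8-C6, with C8 as its methylene carbon. In the product, C8-C4 is a new bond, C8-C6 becomes a single bond, and C6 carries the unpaired electron. Two questions arise from these structures. How close do C8 and C4 stand at the saddle point? And how far has C8-C6 moved from its double-bond length there? The computed structure has C8-C4 measuring 2.39 Å at the saddle point alongside a C8-C6 distance of 1.34 Å in the transition state. The C8-C6 bond has two reference values, a C8-C6 distance of 1.32 Å at the path's reactant end and a C8-C6 distance of 1.49 Å at the end of the path. The C8-C4 bond itself measures a C8-C4 distance of 1.51 Å at the path's product end. What remains open is the energy of this structure, and where the step lands.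

The structures and energies are those of OrbMol v2, a neural network potential. For the energies, gas-phase electronic energy is meant, counted from the minimum at the start of the path. The calculation puts the step at a barrier of 2.7 kcal/mol. The closure carries a -38.3 kcal/mol reaction energy, from one end of the path to the other. The path started from one initial conformer. The potential was trained to match ωB97M-V in def2-TZVPD.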